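What can be read off the drawings before any number is asked for? The methyl member is `[H]/N=[C:6](C)\[C:3](C)=[C:1](\N)[O:5]C`, the hydrogen member `[H]/N=[C:6](C)\[CH:3]=[C:1](\N)[O:5]C`. In both, C1 bears an amino group and the methoxy oxygen O5, C6 bears a methyl group and the imine nitrogen, and C3 sits between C1 and C6. The one change is the group on C3: a methyl group in one member, a hydrogen in the other. C3 is itself a reacting atom. Set beside the products, C6-O5 forms, while C3-C6 breaks and C1-O5 breaks. Written out for the methyl member, the step is `[H]/N=[C:6](C)\[C:3](C)=[C:1](\N)[O:5]C>>[H]/N=[C:6](/C)[O:5]C.C[C:3]#[C:1]N`. At the transition state C6, C3, C1 and O5 form a ring of four atoms.

What would one say of the barriers from the structures alone? The forecaster reasoned that a methyl group on C3 would feed electron density into the carbon that gives up its bond to C6. It thought that the same group would stabilise the alkyne product, and that a part of this help would be felt at the saddle point. The forecaster argued that the methyl group on C3 would press against its neighbours in the reactant, and that this pressure would be relieved as the fragments part. The forecaster expected the methyl member to have the lower barrier, by a definite gap.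

A convention is needed at this point: unless something else is named, an energy here is an electronic energy at B3LYP-D3/TZVP in the gas phase, and a barrier is counted from the reactant as the data set optimised it on its own. The energies are the RGD1 data set's own, at B3LYP-D3/TZVP; the set assigned each saddle point to its reaction with a trained classifier and reports no path followed from any of them at a DFT level; bond orders and charges are ours, at B3LYP-D3(BJ)/def2-SVP on the data set's geometries. Which member, then? The blind forecast that the methyl member would have the lower barrier holds: the barrier in electronic energy at B3LYP-D3/TZVP in the gas phase (above the reactant as the data set optimised it on its own) for the hydrogen member, 83.3 kcal/mol, is higher than that for the methyl member, 76.6 kcal/mol. On the size of the difference, the blind forecast of 2.5 kcal/mol for the gap by which the methyl member would lie below the other, both barriers taken in electronic energy at B3LYP-D3/TZVP in the gas phase (above the reactant as the data set optimised it on its own), came out 4.2 kcal/mol too small. From one member to the other, the barrier in electronic energy at B3LYP-D3/TZVP in the gas phase (above the reactant as the data set optimised it on its own) of the methyl member lies 6.7 kcal/mol below that of the hydrogen member.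

How does each saddle point look, bond by bond? A definition is needed beforehand: by bond order is meant the Wiberg bond order in the IAO basis, at B3LYP-D3(BJ)/def2-SVP on the data set's geometries. The changed group stands on C3. The bond to ask about next is the one from C3 to C6: the share of its change in bond order that C6-C3 has made at the transition state of the hydrogen member, 20%, and the share of its change in bond order that C3-C6 has made at the transition state of the methyl member, 23%, are about the same. Then the bond that the oxygen gives up: the share of its change in bond order that C1-O5 has made at the transition state of the hydrogen member, 84%, and that at the transition state of the methyl member, 84%, are about the same. Then the new bond of that oxygen: the share of its change in bond order that C6-O5 has made at the transition state of the hydrogen member, 55%, and that at the transition state of the methyl member, 58%, are about the same.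

Which bond stands where within each member? For the methyl member, at the transition state of the methyl member, C6-O5 is less advanced than C1-O5, and C6-O5 is further along than C3-C6 at the transition state of the methyl member. For the hydrogen member, at the transition state of the hydrogen member, C6-O5 is less advanced than C1-O5, and at the transition state of the hydrogen member, C6-C3 is less advanced than C6-O5.

How evenly do the bonds change? The synchronicity at the transition state of the hydrogen member, 0.69, and that at the transition state of the methyl member, 0.71, are about the same. As to the average, the mean share of their change in bond order that the three forming and breaking bonds have made at the transition state of the hydrogen member, 53%, and that at the transition state of the methyl member, 55%, are about the same, and the transition state is central in both members.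

What remains is the product side, where C3 is an alkyne carbon: the reaction energy in electronic energy at B3LYP-D3/TZVP in the gas phase (between the molecules of the two sides, each as the data set optimised it on its own) for the hydrogen member, 36.7 kcal/mol, is higher than that for the methyl member, 31.5 kcal/mol.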